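Student: How much does the barrier for opening this ring depend on the level of theory?

Tutor: In the reaction `C[C:4]1(C)[S:1][CH:6]=[CH:2][CH:7]=[C:8]1c1c(F)c(F)c(F)c(F)c1F>>C[C:4](C)=[C:8](c1c(F)c(F)c(F)c(F)c1F)/[CH:7]=[CH:2]\[CH:6]=[S:1]`, the one bond that has to break is S1-C4. No bond has to be made between atoms that were apart, but the bonds along the chain change their drawn order. S1-C6 rises to a double bond, C4-C8 rises to a double bond, and C7-C2 rises to a double bond. C8-C7 drops to a single bond, and C2-C6 drops to a single bond. The six ring atoms as drawn are S1, C6, C2, C7, C8 and C4; C4 carries two methyl groups, and C8 carries the pentafluorophenyl ring. As drawn, from left to right, this step is a six-electron ring opening of a 2H-thiopyran, in which the bond from sulfur to the saturated ring carbon breaks, to an open-chain thiocarbonyl compound with a cis middle double bond.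

Your question needs a clear picture of what was done. The saddle point and the minima on both sides were optimised at B3LYP-D3(BJ)/def2-SVP. Every other level you will meet is a single point on those geometries. Please read each barrier together with the name of its level.

Two questions are open. What does going to each other level do to the barrier? And how high is the barrier at each level? What follows is electronic energy at B3LYP-D3(BJ)/def2-SVP in the gas phase wherever nothing else is named, with each barrier counted from the reactant at its lowest located minimum.

Take the shifts one level at a time, starting with the two levels that share a basis set. Going from B3LYP-D3(BJ)/def2-SVP to B3LYP/6-31G(d)//B3LYP-D3(BJ)/def2-SVP, in electronic energy in the gas phase, lowers the barrier, counted from the reactant at its lowest located minimum, by 1.1 kcal/mol. Now stay with that basis set for the next level: going from B3LYP-D3(BJ)/def2-SVP to B3LYP-D3(BJ)/6-31G(d)//B3LYP-D3(BJ)/def2-SVP, in electronic energy in the gas phase, moves the barrier, counted from the reactant at its lowest located minimum, by 0.6 kcal/mol, which counts as about the same. Two levels with other functionals remain. For the first of these, going from B3LYP-D3(BJ)/def2-SVP to M06-2X/6-311+G(d,p)//B3LYP-D3(BJ)/def2-SVP, in electronic energy in the gas phase, raises the barrier, counted from the reactant at its lowest located minimum, by 5.5 kcal/mol. For the second, going from B3LYP-D3(BJ)/def2-SVP to ωB97X-D/def2-SVP//B3LYP-D3(BJ)/def2-SVP, in electronic energy in the gas phase, raises the barrier, counted from the reactant at its lowest located minimum, by 6.2 kcal/mol.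

With the shifts told, the next question is the height of each barrier. Keeping the structures of the saddle point and of the minima on both sides as B3LYP-D3(BJ)/def2-SVP gave them, the barrier in electronic energy above the reactant at its lowest located minimum in the gas phase is 22.2 kcal/mol at B3LYP-D3(BJ)/def2-SVP, 21.1 kcal/mol at B3LYP/6-31G(d), 21.6 kcal/mol at B3LYP-D3(BJ)/6-31G(d), 27.7 kcal/mol at M06-2X/6-311+G(d,p) and 28.4 kcal/mol at ωB97X-D/def2-SVP.

Your question was about the barrier, but the other end of the path belongs beside it. The two sides are the closed ring and the open-chain thiocarbonyl compound. For this pair the calculation has a reaction energy of 16.0 kcal/mol in electronic energy between the separate, relaxed molecules of the two sides at B3LYP-D3(BJ)/def2-SVP in the gas phase. In the same order of levels as before, the step then carries a reaction energy of 10.8 kcal/mol in electronic energy between the separate, relaxed molecules of the two sides at B3LYP/6-31G(d)//B3LYP-D3(BJ)/def2-SVP in the gas phase and a reaction energy of 13.8 kcal/mol in electronic energy between the separate, relaxed molecules of the two sides at B3LYP-D3(BJ)/6-31G(d)//B3LYP-D3(BJ)/def2-SVP in the gas phase. Next come a reaction energy of 17.2 kcal/mol in electronic energy between the separate, relaxed molecules of the two sides at M06-2X/6-311+G(d,p)//B3LYP-D3(BJ)/def2-SVP in the gas phase and a reaction energy of 18.6 kcal/mol in electronic energy between the separate, relaxed molecules of the two sides at ωB97X-D/def2-SVP//B3LYP-D3(BJ)/def2-SVP in the gas phase.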